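`CO[C:6]([O:2][CH2:4][C:3](C(C)C)=[CH2:8])=[S:1]`

A methoxy group sits on C6 and an isopropyl group on C3 in the step drawn as `CO[C:6]([O:2][CH2:4][C:3](C(C)C)=[CH2:8])=[S:1]>>CO[C:6](=[O:2])[S:1][CH2:8][C:3](C(C)C)=[CH2:4]`. As drawn, from left to right, this step is a [3,3] rearrangement of an O-allylic thiono compound to the S-allylic thiolo compound, drawn as one step. On the left, the reactant `[CH2:8]=[C:3]([CH2:4][O:2][C:6](=[S:1])OC)C(C)C` has C6 as a thiocarbonyl carbon: it carries the methoxy oxygen, a double bond to S1 and a single bond to O2. O2 links C6 to the methylene carbon C4, and C4 is bonded to C3. C3 bears the isopropyl group and a double bond to the terminal methylene carbon C8. On the right, the product `[CH2:4]=[C:3]([CH2:8][S:1][C:6](=[O:2])OC)C(C)C` has C6 as a carbonyl carbon, with the methoxy oxygen, a double bond to O2 and a single bond to S1. S1 links C6 to the methylene carbon C8, and C3 has a double bond to C4, which is here the terminal methylene carbon. Reactant and product are isomers, with no formal charge on any atom. The new bond is S1-C8, and the bond lost is O2-C4. C6-O2 rises to a double bond and C4-C3 rises to a double bond, while S1-C6 drops to a single bond and C3-C8 drops to a single bond. By reaction energy is meant the difference between the reactant and the product, each at its lowest located minimum; the energies are electronic, in the gas phase; both levels are run on one set of geometries, from B3LYP-D3(BJ)/def2-SVP. At M06-2X/def2-TZVP this step's reaction energy is -13.7 kcal/mol; at ωB97M-V/def2-TZVP it is -15.3 kcal/mol; the shift is -1.6 kcal/mol. Among the 344 steps counted for this class, the shift has its median at -1.4 kcal/mol; -1.8 kcal/mol to -1.1 kcal/mol holds eight of ten; among those counted, this step lies inside that span. Given a further step of the class, take 1.4 kcal/mol off its reaction energy at M06-2X/def2-TZVP to estimate the one at ωB97M-V/def2-TZVP, give or take 0.4 kcal/mol, as far as that span reaches from the median; it is the shift's spread that the margin measures: how near either level comes to the true value is another matter. On this step: -13.7 kcal/mol less 1.4 kcal/mol gives -15.1 kcal/mol, against -15.3 kcal/mol at ωB97M-V/def2-TZVP; the difference, 0.2 kcal/mol, is inside the margin.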